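The forecaster had before it only the two drawn structures, the list of bonds that change, and the level and medium of the calculation; it had no energy, no length and no bond order. The reactant `O=[CH:2][NH:3]C[CH:5]=[O:7]` carries a formyl group on N3 and, one methylene unit further on, an aldehyde whose carbon is C5 and whose oxygen is O7. The product `O=[CH:2][O:7][C@H:5]1C[NH:3]1` is a three-membered ring of N3, C5 and the methylene carbon, with a formate group attached through O7. Reading one drawing against the other, C5-N3 forms, O7-C2 forms, and N3-C2 breaks. The four reacting atoms N3, C2, O7 and C5 make up a four-membered ring at the transition state.

From these structures the forecaster expected a costly step. It reasoned that the lone pair on N3 would be tied up in conjugation with the formyl carbonyl, so that N3 should be a poor nucleophile. The forecaster argued that this conjugation would have to be given up as the amide bond stretches. It thought that the four-centred array would allow only poor overlap for both approaches, and that no proton shuttle would be at hand to help. The forecaster also expected the product to lie high in energy, since a stabilised amide would be traded for an ester on a small ring. The forecaster inferred that the transition state should look like the product, with both new bonds considerably advanced. It expected the ring bond to be stretched beyond a formed ring bond yet within bonding contact, and it expected the ester linkage to be largely established.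

The geometry comes before the energies. At the saddle point the calculation gives lengths of 1.54 Å for C5-N3 and 1.83 Å for O7-C2 and 1.67 Å for N3-C2 at the transition state. For reference, the finished ring has C5-N3 measuring 1.43 Å at the product end of the path, and the ester linkage ends as O7-C2 measuring 1.34 Å. A convention is needed for how far each bond has changed: by bond order is meant the Wiberg bond order in the IAO basis, by charge the IAO charge. On that footing, the bond order of C5-N3 at the transition state, 0.78, is larger than that of O7-C2, 0.43. The calculation further finds that C5-N3 has covered 77% of the way to its product bond order at the transition state, while O7-C2 has covered 40% of the way to its product bond order. By this measure the ester linkage is less advanced than the forecaster expected. For the amide bond, N3-C2 has covered 48% of the way to its product bond order. As an overall measure, on average the three forming and breaking bonds stand at 55% of their change in bond order. On the shape of the profile, the path has a single stage.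

The energies need their own convention: what follows is electronic energy at B3LYP-D3(BJ)/def2-SVP in the gas phase wherever nothing else is named, with each barrier counted from the minimum at the reactant end of the path. The calculation gives a barrier of 68.8 kcal/mol in electronic energy above the minimum at the reactant end of the path at B3LYP-D3(BJ)/def2-SVP in the gas phase. For the step as a whole it gives a reaction energy of 31.1 kcal/mol in electronic energy between the minima at the two ends of the path at B3LYP-D3(BJ)/def2-SVP in the gas phase.

The guesses can now be taken one at a time. On the ring closure, the blind forecast of 1.85 Å for C5-N3 at the transition state came out 0.31 Å too long. On the acyl transfer to oxygen, the forecast of 1.75 Å for O7-C2 came out 0.08 Å too short, which counts as a hit. On where the saddle point lies, the blind forecast that the transition state would be late does not hold: the saddle point is central. On the height of the climb, the blind forecast of 58.0 kcal/mol for the barrier in electronic energy above the minimum at the reactant end of the path at B3LYP-D3(BJ)/def2-SVP in the gas phase came out 10.8 kcal/mol too low.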